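What can be trusted before any calculation? The drawing can. In `CC[C:9]#[N+:7][N-:1]C` the chain runs C9, N7, N1: an ethyl group sits on C9, a methyl group sits on N1, and N7 in the middle carries no group. The drawing puts a formal positive charge on N7 and a formal negative charge on N1. In `OC[C:4]#[CH:8]` a hydroxymethyl group sits on C4, while C8, the other end of the triple bond, carries a hydrogen. Each end of the chain can bond to either alkyne carbon, and that is the fork.

What has to be known next is which atoms pair. On the substituted carbon at nitrogen path, `CC[C:9]#[N+:7][N-:1]C.OC[C:4]#[CH:8]>>CC[c:9]1[n:7][n:1](C)[c:4](CO)[cH:8]1`, C9-C8 forms and N1-C4 forms. On the substituted carbon at carbon path, `CC[C:9]#[N+:7][N-:1]C.OC[C:4]#[CH:8]>>CC[c:9]1[n:7][n:1](C)[cH:8][c:4]1CO`, C9-C4 forms and N1-C8 forms. Each path closes a five-membered ring. The products differ in where the hydroxymethyl group stands: `CCc1cc(CO)n(C)n1` has it on the carbon bonded to the methylated nitrogen, and `CCc1nn(C)cc1CO` has it on the carbon next to the ethyl-bearing carbon.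

What could be said from the structures alone? The forecaster reasoned that C9 would seek the alkyne carbon with the larger coefficient in the accepting orbital. The forecaster reasoned that this carbon should be the unsubstituted C8. The forecaster argued that the ethyl-bearing C9 would meet the bare C8 with less trouble than C4 with its hydroxymethyl group. The forecaster expected that the substituted carbon at nitrogen path would have the lower barrier. The forecaster judged that the hydroxymethyl group would direct weakly, and it expected that the gap would be clear but not large.

The level is ωB97M-V/def2-TZVP//B3LYP-D3(BJ)/def2-SVP in the gas phase, the energies are given in electronic energy and a barrier is counted from the separated molecules, unless something else is named. On the order of the two barriers, the blind forecast that the substituted carbon at nitrogen path would have the lower barrier holds: the barrier in electronic energy above the separated molecules at ωB97M-V/def2-TZVP//B3LYP-D3(BJ)/def2-SVP in the gas phase on the substituted carbon at carbon path, 5.9 kcal/mol, is higher than that on the substituted carbon at nitrogen path, 2.5 kcal/mol. The blind forecast of 2.5 kcal/mol for the gap by which the substituted carbon at nitrogen path would lie below the other, both barriers taken in electronic energy above the separated molecules at ωB97M-V/def2-TZVP//B3LYP-D3(BJ)/def2-SVP in the gas phase, came out 0.9 kcal/mol too small, which counts as a hit. In the calculation, the barrier in electronic energy above the separated molecules at ωB97M-V/def2-TZVP//B3LYP-D3(BJ)/def2-SVP in the gas phase of the substituted carbon at nitrogen path lies 3.4 kcal/mol below that of the substituted carbon at carbon path, and the substituted carbon at nitrogen path is favoured over the substituted carbon at carbon path, of the paths computed.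

What of the two products? The reaction energy in electronic energy between the separate, relaxed molecules of the two sides at ωB97M-V/def2-TZVP//B3LYP-D3(BJ)/def2-SVP in the gas phase on the substituted carbon at carbon path, -114.5 kcal/mol, and that on the substituted carbon at nitrogen path, -115.4 kcal/mol, are about the same. Is the order of the barriers tied to one method? The barrier in electronic energy above the separated molecules at B3LYP-D3(BJ)/def2-SVP in the gas phase on the substituted carbon at carbon path, 2.8 kcal/mol, is higher than that on the substituted carbon at nitrogen path, -3.3 kcal/mol.

Before asking how far the new bonds have come, the measure must be fixed: the bond orders are of Wiberg's kind, in the IAO basis and the charges are IAO charges, at B3LYP-D3(BJ)/def2-SVP. The transition state is early in both paths. Bond by bond, C9-C8 has covered 19% of the way to its product bond order at the transition state of the substituted carbon at nitrogen path, and N1-C4 has covered 12% of the way to its product bond order. The rival path must answer the same question. C9-C4 has covered 15% of the way to its product bond order at the transition state of the substituted carbon at carbon path, and N1-C8 has covered 15% of the way to its product bond order. Does either of these two bonds stand out? N1-C8 and C9-C4 are about equally far along at the transition state of the substituted carbon at carbon path.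

Two atoms of the chain remain to inspect, N1 and C9. The charge on N1 at the transition state of the substituted carbon at nitrogen path, -0.25 e, is more negative than that at the transition state of the substituted carbon at carbon path, -0.21 e, and the charge on C9 at the transition state of the substituted carbon at nitrogen path, 0.06 e, is more positive than that at the transition state of the substituted carbon at carbon path, 0.01 e. Does the barrier go along with the charge on C9 at the transition state?

In this pair the lower barrier in electronic energy above the separated molecules at ωB97M-V/def2-TZVP//B3LYP-D3(BJ)/def2-SVP in the gas phase goes with the more positive charge on C9 at the transition state.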